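The reactant `C=[C:3]([CH:4]=O)/[C:2](O)=[CH:8]\N` carries its functional groups close to one another. C3 bears a terminal methylene group and the formyl carbon C4. Its neighbour C2 bears a hydroxyl group and is drawn with a double bond to C8, which carries the amino group. In the product `C=[C:3]=[C:2](O)[CH:8](N)[CH:4]=O` the formyl group stands on C8. As drawn, C4-C8 forms and C3-C4 breaks. C2-C3 rises to a double bond, so the methylene carbon, C3 and C2 become an allene, and C2-C8 drops to a single bond. The formyl carbon thus moves across the chain made of C3, C2 and C8, and at the transition state the reacting atoms form a ring of four atoms.

From the structures alone a forecaster tried to foresee the course of this shift. The forecaster reasoned, mistakenly, that the amino group makes C8 a nucleophilic carbon and that the hydroxyl group on C2 adds to this push; in fact the amino group pushes electron density toward C2, and only the hydroxyl group pushes toward C8. It thought of the formyl carbon as the electrophilic partner. The new bond was therefore expected to develop while the old one stayed largely intact, and the release of C4 from C3 was expected to come only afterwards. The forecaster pictured a path in two stages through a single transition state. The forecaster judged the product uncomfortable, with a cumulated system and with conjugation given up, and it reasoned that such a product should push the transition state toward the product side. For the barrier the forecaster assumed a hard but still reachable migration in a neutral, unassisted framework.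

Following the path calls for two conventions. For the energies, unless something else is named, an energy here is an electronic energy at B3LYP-D3(BJ)/def2-SVP in the gas phase, and a barrier is counted from the minimum at the reactant end of the path. For the bonds, bond orders are Wiberg bond orders in the IAO basis.

The place to look near the reactant end is the pair of bonds at the formyl carbon: at 24% of the stretch of the path in which the bonds change the electronic energy at B3LYP-D3(BJ)/def2-SVP in the gas phase is 32.9 kcal/mol above the minimum at the reactant end of the path, with C4-C8 at 2.60 Å (bond order 0.06), C3-C4 at 1.55 Å (0.92). The next thing to locate is the top of the profile. In the calculation, the transition state lies at 65% of the stretch of the path in which the bonds change. The climb to it comes out as a 71.6 kcal/mol barrier in electronic energy above the minimum at the reactant end of the path at B3LYP-D3(BJ)/def2-SVP in the gas phase. A single-point energy on the same geometry yields a 68.8 kcal/mol barrier in electronic energy above the minimum at the reactant end of the path at ωB97M-V/def2-TZVP//B3LYP-D3(BJ)/def2-SVP in the gas phase. On the height, the blind forecast of 33.0 kcal/mol for the barrier in electronic energy above the minimum at the reactant end of the path at B3LYP-D3(BJ)/def2-SVP in the gas phase was 38.6 kcal/mol too low. The blind forecast that the transition state would be late does not hold: judged by how far the bond changes have come, the transition state is central.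

How do the two bonds at C4 stand relative to each other on the way? The computed bond orders show that C3-C4 is half changed at 59% of the stretch of the path in which the bonds change, whereas C4-C8 is half changed at 69% of that stretch. At the saddle point itself, C3-C4 is further along than C4-C8 at the transition state. As to the sequence, the blind forecast that C4-C8 would change before C3-C4 along the path has the numbers leaning against it: they put C3-C4 ahead, though not by enough on every measure for a firm call. Regarding the form of the path, the forecast that the path would run in two stages does not hold: the path runs in one stage.

What remains is the product end, where the same two bonds at C4 are read again: at 98% of the stretch of the path in which the bonds change the electronic energy at B3LYP-D3(BJ)/def2-SVP in the gas phase is 42.1 kcal/mol above the minimum at the reactant end of the path, with C4-C8 at 1.59 Å (bond order 0.87), C3-C4 at 2.54 Å (0.07).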